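`COC(=O)[C:6](C#N)=[N+:2]=[N-:9].CC/[CH:8]=[N:4]/C`

Look at the ring of five reacting atoms, C6, N2, N9, N4 and C8, and read it off the drawing: `COC(=O)[C:6](C#N)=[N+:2]=[N-:9].CC/[CH:8]=[N:4]/C>>CC[C@H:8]1[C@:6](C#N)(C(=O)OC)[N:2]=[N:9][N:4]1C`. Walk round it with me. On the left, C6 carries the ester group and the cyano group and is joined to N2, and N2 is joined to the end nitrogen N9. On the right, C8 carries an ethyl group and one hydrogen, and N4 carries a methyl group. The step drawn here, read from left to right, is a 1,3-dipolar cycloaddition of a diazo compound to an imine. Two bonds form, C6-C8 and N9-N4, so a chain of three atoms and a pair of two atoms close into one ring. C6-N2 drops to a single bond, and so does C8-N4.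

What do you want to know now? How high is the barrier, and high above what? Does the number stay put when you change the level of theory? Does it move when a continuum surrounds the molecules?

The setting, unless another is named: electronic energy, ωB97M-V/def2-TZVP//B3LYP-D3(BJ)/def2-SVP, the gas phase, with a barrier measured from the separated molecules. On that footing the calculation finds a barrier that comes to 26.3 kcal/mol in electronic energy above the separated molecules at ωB97M-V/def2-TZVP//B3LYP-D3(BJ)/def2-SVP in the gas phase. From where did we count? From the separated partners. But the two partners also form a complex at the reactant end of the path. Take that complex as your zero and you have a barrier that comes to 32.4 kcal/mol in electronic energy above the complex of the two partners at ωB97M-V/def2-TZVP//B3LYP-D3(BJ)/def2-SVP in the gas phase. How far apart do the two zeros lie at the level of the geometries themselves? Counted from the complex of the two partners the barrier in electronic energy at B3LYP-D3(BJ)/def2-SVP in the gas phase is 8.5 kcal/mol higher than counted from the separated molecules. Keep basis-set superposition in mind: with a double-zeta basis, partners that sit close use each other's basis functions, so the complex and the saddle point both come out a few kcal/mol too low relative to the separated molecules.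

Now hold the geometries and change only the level. On the geometries optimised at B3LYP-D3(BJ)/def2-SVP, the saddle point's and those of the minima on both sides, the barrier in electronic energy above the separated molecules in the gas phase comes to 22.3 kcal/mol at B3LYP-D3(BJ)/def2-SVP, 25.7 kcal/mol at B3LYP-D3(BJ)/def2-TZVP, 23.9 kcal/mol at PBE0-D3(BJ)/def2-TZVP, 29.1 kcal/mol at ωB97X-D/def2-TZVP and 26.3 kcal/mol at ωB97M-V/def2-TZVP. How far does each stand from the geometry's own level? With B3LYP-D3(BJ)/def2-SVP as the reference, B3LYP-D3(BJ)/def2-TZVP//B3LYP-D3(BJ)/def2-SVP gives a barrier, counted from the separated molecules, that is 3.4 kcal/mol higher, in electronic energy in the gas phase. For the next functional, with B3LYP-D3(BJ)/def2-SVP as the reference, PBE0-D3(BJ)/def2-TZVP//B3LYP-D3(BJ)/def2-SVP gives a barrier, counted from the separated molecules, that is 1.6 kcal/mol higher, in electronic energy in the gas phase. And for the third, with B3LYP-D3(BJ)/def2-SVP as the reference, ωB97X-D/def2-TZVP//B3LYP-D3(BJ)/def2-SVP gives a barrier, counted from the separated molecules, that is 6.8 kcal/mol higher, in electronic energy in the gas phase.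

What about the continuum? At B3LYP-D3(BJ)/def2-SVP, in electronic energy, a conductor-like polarizable continuum model of acetonitrile in place of the gas phase raises the barrier, counted from the separated molecules, by 1.4 kcal/mol. With the other model of that same solvent, at B3LYP-D3(BJ)/def2-SVP, in electronic energy, the SMD (solvation model based on density) continuum model of acetonitrile in place of the gas phase moves the barrier, counted from the separated molecules, by 0.4 kcal/mol: the two values count as about the same. Turn to the second solvent: at B3LYP-D3(BJ)/def2-SVP, in electronic energy, a conductor-like polarizable continuum model of toluene in place of the gas phase moves the barrier, counted from the separated molecules, by 0.8 kcal/mol: the two values count as about the same. Its other model completes the set: at B3LYP-D3(BJ)/def2-SVP, in electronic energy, the SMD (solvation model based on density) continuum model of toluene in place of the gas phase moves the barrier, counted from the separated molecules, by 0.6 kcal/mol: the two values count as about the same.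

Where does the step lead? The step shows a reaction energy of -4.6 kcal/mol in electronic energy between the minima at the two ends of the path at B3LYP-D3(BJ)/def2-SVP in the gas phase. The same step shows a reaction energy of -9.8 kcal/mol in electronic energy between the minima at the two ends of the path at ωB97M-V/def2-TZVP//B3LYP-D3(BJ)/def2-SVP in the gas phase.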